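The bonds to be made in `O=[N+]([O-])c1cccc([C:3]#[N+:5][O-:8])c1.C1[CH:4]=[CH:6]1>>O=[N+]([O-])c1cccc([C:3]2=[N:5][O:8][C@H:6]3C[C@@H:4]23)c1` are C3-C4 and O8-C6. None of the bonds as drawn is broken outright: no atom leaves, and every atom of the two reactants stands in the one product. What gives way is a multiple bond on each side: C3-N5 is a triple bond in the reactant and a double bond in the product, and C4-C6 drops to a single bond. One reactant is a nitrile oxide. Its C3 carries an aryl ring with a nitro group meta to C3 and is triply bonded to N5; N5 bears a formal positive charge, and O8, singly bonded to N5, bears a formal negative charge. The other reactant is cyclopropene, in which the alkene carbons C4 and C6 are each bonded to the one methylene carbon that closes the three-membered ring. The two new bonds therefore join the two ends of the chain C3, N5, O8 to the two alkene carbons. N5-O8 is drawn as a single bond on both sides of the arrow, and the formal charges on N5 and O8 are absent in the product. The new ring of the product runs C3, N5, O8, C6, C4 and back to C3, five atoms with a carbon-nitrogen double bond in them. C4-C6 is shared by this ring and the three-membered ring, so the product is a fused bicycle, with the aryl ring on C3. The nitro group and its ring stand unchanged on both sides of the arrow. At the saddle point the reacting atoms C3, N5, O8, C6 and C4 form a ring of five atoms. How high does the calculation place that saddle point?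

No structure was relaxed in a solvent: each number there rests on single points at the gas-phase geometries and is set against the gas phase; energies are electronic, at B3LYP-D3(BJ)/def2-SVP, the barrier counted from the complex of the two partners; 0.5 kcal/mol or less counts as about the same. The calculation gives a barrier of 11.2 kcal/mol in the gas phase. In the conductor-like model acetonitrile leaves the barrier unchanged to the tenth of a kcal/mol and toluene leaves it unchanged to the tenth of a kcal/mol: both count as about the same as in the gas phase. In SMD acetonitrile lowers the barrier by 0.1 kcal/mol and toluene raises it by 0.1 kcal/mol: both count as about the same as in the gas phase. For each solvent the two continuum models, the conductor-like one and SMD, give barriers within 0.5 kcal/mol of each other. The charges are IAO charges. The labelled atoms are C3, N5 and O8 of the nitrile oxide unit and C4 and C6 of the cyclopropene ring, and at them C3-C4 and O8-C6 form, C3-N5 goes from a triple to a double bond, and C4-C6 drops to a single bond. The labelled atoms bear 0.13 e less charge, whatever its sign, at the transition state than at the reactant end of the path. Take 100 steps computed alike whose labelled atoms bear over 0.10 e less charge, signs aside, at the transition state: acetonitrile in the conductor-like model lowers the barrier in 31 of them, leaves it about the same in 36 and raises it in 33; this step is among the 36 with about the same barrier; in SMD acetonitrile leaves this step's barrier about the same.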